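The groups around the reacting atoms can be read from the drawn reaction, `CCCSc1nc(N[C@@H]2C[C@H]2c2ccccc2)c2nnn([C@@H]3C[CH:4][C@@H](O)[C@H]3O)c2n1.COC(=O)[CH:5]=[CH2:3]>>CCCSc1nc(N[C@@H]2C[C@H]2c2ccccc2)c2nnn([C@@H]3C[C@H:4]([CH2:3][CH:5]C(=O)OC)[C@@H](O)[C@H]3O)c2n1`. The substrate carries a five-membered carbocycle. C4, the radical carbon, is bonded to a ring methylene and to a ring carbon that bears a hydroxyl group. In methyl acrylate, C3 is the methylene end of the alkene and C5 bears the ester group. C4-C3 forms and C3-C5 becomes a single bond, and the product places the radical on C5, beside the ester group. What happens here is an addition of a carbon radical to an alkene with an acceptor group.

The forecaster reasoned that the step was clearly exothermic because a sigma bond would replace a pi bond and the new radical would be delocalised into the carbonyl. Such a step should have an early transition state with a long forming bond. The forecaster expected polar charge transfer from the radical into the acrylate to help the addition. It thought the neighbouring hydroxyl-bearing carbon would make C4 a little less nucleophilic than a plain cyclopentyl radical. It reasoned that attraction between the partners would stabilise the reactant pair and that part of this stabilisation would be lost at the transition state. These effects should raise the barrier above that of a simple secondary radical adding to an acrylate.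

The optimised transition state has C4-C3 of length 2.29 Å at the saddle. The forecast of 2.30 Å for C4-C3 lay 0.01 Å too long. The product has C4-C3 of length 1.54 Å in the path's last minimum. For the alkene unit the calculation gives C3-C5 of length 1.33 Å at the reactant end, C3-C5 measuring 1.35 Å at the saddle and C3-C5 measuring 1.48 Å at the path's end.

Now the energy. A neural network potential named OrbMol v2 yielded the energies and coordinates. Gas-phase electronic energy is meant, counted from the two partners' complex. This addition has a barrier of 8.6 kcal/mol. The blind forecast of 7.0 kcal/mol for the barrier ended up 1.6 kcal/mol too low. The step closes with a reaction energy of -23.4 kcal/mol, from one end of the path to the other. The start is one located arrangement of the partners, in one conformer, which need not be the lowest. The potential was trained to match ωB97M-V in def2-TZVPD.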